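`CC(C)[C:9]#[N+:2][O-:3].COC[CH:5]=[CH2:4]>>COC[C@H:5]1[O:3][N:2]=[C:9](C(C)C)[CH2:4]1`

`Cl[C:9]#[N+:2][O-:3].COC[CH:5]=[CH2:4]>>COC[C@H:5]1[O:3][N:2]=[C:9](Cl)[CH2:4]1`

As drawn, from left to right, either reaction is a 1,3-dipolar cycloaddition of a nitrile oxide to an alkene.

Both reactions use the same alkene, allyl methyl ether, in which C4 is the terminal methylene carbon and C5, the inner alkene carbon, carries a methoxymethyl group. Both also use the same nitrile oxide core, the chain C9-N2-O3, with a triple bond between C9 and N2, a positive formal charge on N2 and a negative formal charge on O3. The two ends of that chain, C9 and O3, are the atoms that bind the alkene. In the isopropyl member and in the chloro member, two new bonds form: C9-C4 and O3-C5. C9-N2 becomes a double bond, and C4-C5 drops to a single bond; as drawn, no bond breaks. The one group that is changed sits on C9, an atom that takes up a new bond. The isopropyl member has an isopropyl group there, attached through its central carbon, and the chloro member has a chlorine atom. Each product is an uncharged five-membered ring running through O3, N2, C9, C4 and C5, with the double bond between N2 and C9, the varied group on C9 and the methoxymethyl group on C5, where one configuration is drawn.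

Both members' barriers are counted from the separated molecules; at 1.0 kcal/mol or less a gap counts as too close to call; electronic energy and the gas phase hold for every barrier here; each structure is the one optimised at B3LYP-D3(BJ)/def2-SVP, whatever the level of its energy. At M06-2X/def2-TZVP the barrier is 15.6 kcal/mol for the isopropyl member and 11.7 kcal/mol for the chloro member; the gap is 3.9 kcal/mol, and the lower barrier is the chloro member's. At ωB97M-V/def2-TZVP the calculation gives 12.7 kcal/mol for the isopropyl member and 9.0 kcal/mol for the chloro member; between the two lies a gap of 3.7 kcal/mol, the chloro member being the lower. Going from M06-2X/def2-TZVP to ωB97M-V/def2-TZVP, the barrier of the isopropyl member moves by -2.9 kcal/mol, that of the chloro member by -2.7 kcal/mol; the gap between the two, counted as the chloro member's barrier less the isopropyl member's, changes from -3.9 kcal/mol to -3.7 kcal/mol, by 0.2 kcal/mol. With 865 pairs of 961 reactions of this class counted, a barrier's move has a median size of 3.1 kcal/mol, a gap's move one of 0.2 kcal/mol, and eight of ten gaps move by no more than 0.6 kcal/mol; where the gap is called at M06-2X/def2-TZVP, in 479 pairs, the order holds at ωB97M-V/def2-TZVP in 462, turns in none and is too close to call in 17; this pair is one of those counted. If a further pair of this class is in question, carry the gap over from M06-2X/def2-TZVP to ωB97M-V/def2-TZVP unchanged and allow 0.6 kcal/mol, which covers eight cases of ten; against a gap's 0.2 kcal/mol, a barrier's own median move is 3.1 kcal/mol: twice as much or more; none of these numbers says how accurate either level is. This pair's gap moves by 0.2 kcal/mol, within the 0.6 kcal/mol that eight of ten keep; the chloro member has the lower barrier at M06-2X/def2-TZVP and at ωB97M-V/def2-TZVP alike: the order holds.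

How often such an estimate holds was counted on some computed cases of the class; for further cases it may hold less often.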